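The bonds to break in `C[Si](C)(C)C[C:4]1=[CH:9][C@H:7](C)[N:2]=[N:5][CH2:8]1>>C[Si](C)(C)C[C:4](/[CH:9]=[CH:7]/C)=[CH2:8].[N:5]#[N:2]` are C7-N2 and C8-N5. No bond is drawn between atoms that start apart. The other drawn changes lie inside the chain of atoms: C7-C9 rises to a double bond, C4-C8 rises to a double bond, C9-C4 drops to a single bond, and N5-N2 rises to a triple bond.

What does the starting molecule look like? The drawn ring has six atoms. C4 carries the trimethylsilylmethyl group, and C7 carries a methyl group and one hydrogen. The trimethylsilyl end takes part in none of the drawn changes.

What name does this change have? The step drawn here, read from left to right, is a retro-Diels-Alder loss of dinitrogen from a 3,6-dihydropyridazine to a diene.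

What leaves, and what stays? N2 and N5 leave as dinitrogen, `N#N`. The carbon chain stays as `[CH2:8]=[C:4](/[CH:9]=[CH:7]/C)C[Si](C)(C)C`, where C8 is a methylene end on C4 and the C7-C9 double bond is drawn trans.

On which geometries does the comparison stand? The saddle point and the minima on both sides were optimised at B3LYP-D3(BJ)/def2-SVP, and each other level here is a single point on those geometries. Three questions are open. How far does the barrier differ from this level at each of the others? How high is the barrier at each level? What reaction energy belongs to each?

Energies need a convention. Unless something else is named, an energy here is an electronic energy at B3LYP-D3(BJ)/def2-SVP in the gas phase, and a barrier is counted from the reactant at its lowest located minimum.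

Take the shifts, beginning with the two levels that keep the basis set of the geometry's own level. Going from B3LYP-D3(BJ)/def2-SVP to B3LYP/def2-SVP//B3LYP-D3(BJ)/def2-SVP, in electronic energy in the gas phase, moves the barrier, counted from the reactant at its lowest located minimum, by 0.5 kcal/mol, which counts as about the same. Going from B3LYP-D3(BJ)/def2-SVP to PBE0-D3(BJ)/def2-SVP//B3LYP-D3(BJ)/def2-SVP, in electronic energy in the gas phase, raises the barrier, counted from the reactant at its lowest located minimum, by 4.0 kcal/mol.

Two levels remain, each with a basis set of its own. Going from B3LYP-D3(BJ)/def2-SVP to M06-2X/def2-TZVP//B3LYP-D3(BJ)/def2-SVP, in electronic energy in the gas phase, raises the barrier, counted from the reactant at its lowest located minimum, by 2.5 kcal/mol. Going from B3LYP-D3(BJ)/def2-SVP to ωB97X-D/6-311+G(d,p)//B3LYP-D3(BJ)/def2-SVP, in electronic energy in the gas phase, raises the barrier, counted from the reactant at its lowest located minimum, by 4.1 kcal/mol.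

How high, then, is the saddle point at each of the five levels? The starting figure is a 9.4 kcal/mol barrier in electronic energy above the reactant at its lowest located minimum at B3LYP-D3(BJ)/def2-SVP in the gas phase. Beside it stands a 9.9 kcal/mol barrier in electronic energy above the reactant at its lowest located minimum at B3LYP/def2-SVP//B3LYP-D3(BJ)/def2-SVP in the gas phase. Next comes a 13.4 kcal/mol barrier in electronic energy above the reactant at its lowest located minimum at PBE0-D3(BJ)/def2-SVP//B3LYP-D3(BJ)/def2-SVP in the gas phase. For the third of the shifts the calculation has an 11.9 kcal/mol barrier in electronic energy above the reactant at its lowest located minimum at M06-2X/def2-TZVP//B3LYP-D3(BJ)/def2-SVP in the gas phase. The remaining shift belongs to a 13.5 kcal/mol barrier in electronic energy above the reactant at its lowest located minimum at ωB97X-D/6-311+G(d,p)//B3LYP-D3(BJ)/def2-SVP in the gas phase.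

What separates the two ends of the step, the ring `C[C@H]1C=C(C[Si](C)(C)C)CN=N1` on one side and the diene with dinitrogen on the other? The starting figure is a reaction energy in electronic energy between the separate, relaxed molecules of the two sides at B3LYP-D3(BJ)/def2-SVP in the gas phase that comes to -30.0 kcal/mol. Beside it stands a reaction energy in electronic energy between the separate, relaxed molecules of the two sides at B3LYP/def2-SVP//B3LYP-D3(BJ)/def2-SVP in the gas phase that comes to -34.6 kcal/mol. Next comes a reaction energy in electronic energy between the separate, relaxed molecules of the two sides at PBE0-D3(BJ)/def2-SVP//B3LYP-D3(BJ)/def2-SVP in the gas phase that comes to -22.1 kcal/mol. Then the computed series has a reaction energy in electronic energy between the separate, relaxed molecules of the two sides at M06-2X/def2-TZVP//B3LYP-D3(BJ)/def2-SVP in the gas phase that comes to -36.1 kcal/mol. It closes with a reaction energy in electronic energy between the separate, relaxed molecules of the two sides at ωB97X-D/6-311+G(d,p)//B3LYP-D3(BJ)/def2-SVP in the gas phase that comes to -31.9 kcal/mol.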